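`CO[C:9]1=[N:4][C@@H:2](Br)[CH2:7]1`

Two groups sit on the ring as drawn. C9 carries a methoxy group and is double-bonded to N4. C2, on the other side of N4, carries a bromine and one hydrogen. C7 is a methylene carbon that joins C2 to C9. The ring holds four atoms, one nitrogen and three carbons, and the bromine-bearing carbon and the methoxy-bearing carbon are both neighbours of the nitrogen and of the methylene carbon.

The step is drawn as `CO[C:9]1=[N:4][C@@H:2](Br)[CH2:7]1>>CO[C:9](/[N:4]=[CH:2]\Br)=[CH2:7]`. Reading across the arrow, C7-C2 breaks and the ring is lost. C7-C9 rises to a double bond, N4-C2 rises to a double bond, and C9-N4 drops to a single bond. The product is an open chain in which the methoxy group stands on C9, beside a terminal methylene, and the bromine stands on C2 at the far end of the chain. As drawn, from left to right, this step is a four-electron ring opening of a 1-azetine.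

The saddle point and the minima on both sides were optimised at B3LYP-D3(BJ)/def2-SVP in gas phase. The two other levels discussed here are single points on those geometries. Two questions are open. How high is the barrier to this ring opening, and what is the energy of the step as a whole? And how far do these numbers differ from one level to another?

Energies are given in electronic energy at B3LYP-D3(BJ)/def2-SVP in the gas phase, unless something else is named, and a barrier is counted from the reactant at its lowest located minimum. For this ring opening the calculation gives a 42.4 kcal/mol barrier in electronic energy above the reactant at its lowest located minimum at B3LYP-D3(BJ)/def2-SVP in the gas phase. For the step as a whole it gives a 0.3 kcal/mol reaction energy in electronic energy between the separate, relaxed molecules of the two sides at B3LYP-D3(BJ)/def2-SVP in the gas phase.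

What happens when the basis set alone is exchanged? The next level, B3LYP-D3(BJ)/6-31G(d), retains the functional of the optimisation. Here the saddle point stands at a 43.5 kcal/mol barrier in electronic energy above the reactant at its lowest located minimum at B3LYP-D3(BJ)/6-31G(d)//B3LYP-D3(BJ)/def2-SVP in the gas phase. The step as a whole comes to a 2.9 kcal/mol reaction energy in electronic energy between the separate, relaxed molecules of the two sides at B3LYP-D3(BJ)/6-31G(d)//B3LYP-D3(BJ)/def2-SVP in the gas phase. Going from B3LYP-D3(BJ)/def2-SVP to B3LYP-D3(BJ)/6-31G(d)//B3LYP-D3(BJ)/def2-SVP, in electronic energy in the gas phase, raises the barrier, counted from the reactant at its lowest located minimum, by 1.2 kcal/mol.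

And when the functional alone is exchanged? The remaining level, PBE0-D3(BJ)/def2-SVP, retains the basis set of the optimisation. The single point on the saddle point yields a 46.5 kcal/mol barrier in electronic energy above the reactant at its lowest located minimum at PBE0-D3(BJ)/def2-SVP//B3LYP-D3(BJ)/def2-SVP in the gas phase. For the step as a whole it yields a 6.5 kcal/mol reaction energy in electronic energy between the separate, relaxed molecules of the two sides at PBE0-D3(BJ)/def2-SVP//B3LYP-D3(BJ)/def2-SVP in the gas phase. Going from B3LYP-D3(BJ)/def2-SVP to PBE0-D3(BJ)/def2-SVP//B3LYP-D3(BJ)/def2-SVP, in electronic energy in the gas phase, raises the barrier, counted from the reactant at its lowest located minimum, by 4.2 kcal/mol.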